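I start with what the forecaster could see. It had the two drawn molecules, the list of bonds that change, the level and the medium. It had no energy, no length and no bond order from any calculation. Let me name the players: partner A is `[CH2:2]=[CH:4][CH:3]=[CH2:8]`, which bears C2, C3, C4 and C8, and partner B is `O=C1C=CC(=O)[C:7](F)=[CH:6]1`, which bears C6 and C7. The whole step reads `[CH2:2]=[CH:4][CH:3]=[CH2:8].O=C1C=CC(=O)[CH:6]=[C:7]1F>>O=C1C=CC(=O)[C@H:6]2[CH2:8][CH:3]=[CH:4][CH2:2][C@@:7]12F`.

I read the drawing before anything else. Partner A is an open chain of four carbons, with C2 and C8 as its ends. Partner B is a six-membered ring with two carbonyl groups, and C7 bears the fluorine. C2-C7 forms. C8-C6 forms. C4-C3 rises to a double bond. C2-C4 drops to a single bond, and C3-C8 drops to a single bond. C7-C6 drops to a single bond as well. So a new six-membered ring closes, fused to the ring of partner B.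

Now the forecast. The forecaster reasoned that both carbonyl groups conjugate with the reacting double bond and make partner B electron-poor. It thought that partner A, carrying no donor groups, would bring the barrier down only to a moderate height. It expected the fluorine to raise that height slightly through a distortion penalty. The forecaster argued that fluorine would shift the accepting orbital toward C6. It therefore expected tighter bonding at C6, so that C8-C6 should be the shorter contact and C2-C7 should be considerably longer. The forecaster judged that one advanced bond and one unformed bond, with ring carbons only partly pyramidalized, should make the transition state central.

I go to the optimised saddle point, an endo arrangement in which the reacting atoms form a ring of six atoms. I take the fluorinated side at once, where the structure has a C2-C7 distance of 2.30 Å at the transition state. The forecast of 2.50 Å for C2-C7 is 0.20 Å longer than the calculated value. On the other side I find a C8-C6 distance of 2.16 Å. For this contact, the forecast of 2.15 Å for C8-C6 is 0.01 Å shorter than the calculated value and counts as a hit.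

How far have the bonds come? I need a convention here: the bond orders are of Wiberg's kind, in the IAO basis and the charges are IAO charges, at B3LYP-D3(BJ)/def2-SVP. With that fixed, C2-C7 stands at 30% of its change in bond order at the transition state, and C8-C6 stands at 38% of its change in bond order. Across the pair, the two forming bonds have made 34% of their change in bond order on average. On the place of the saddle point along the path, the blind forecast that the transition state would be central does not hold: the saddle point is early.

The energy is left. I fix the convention once: barriers are counted from the separated molecules; unless something else is named they are given in electronic energy, in the gas phase, at ωB97M-V/def2-TZVP//B3LYP-D3(BJ)/def2-SVP. At the geometry level the climb comes out as an 8.7 kcal/mol barrier in electronic energy above the separated molecules at B3LYP-D3(BJ)/def2-SVP in the gas phase. The refined single point yields a 15.2 kcal/mol barrier in electronic energy above the separated molecules at ωB97M-V/def2-TZVP//B3LYP-D3(BJ)/def2-SVP in the gas phase. As to the height, the blind forecast of 17.0 kcal/mol for the barrier in electronic energy above the separated molecules at ωB97M-V/def2-TZVP//B3LYP-D3(BJ)/def2-SVP in the gas phase lies 1.8 kcal/mol over the calculated value and counts as a hit.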